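Start with what the forecaster could see, and what not. It saw the two drawn molecules, the list of bonds that change, and the question. It saw no number. Here are the molecules: partner A is `[CH2:7]=[N+:4]=[N-:9]`, which bears N4, C7 and N9, and partner B is `CC(=O)[C:8]1=[CH:1]C(=O)C=CC1=O`, which bears C1 and C8. Read the labels off the drawing. C7 is the methylene carbon, N4 the central nitrogen and N9 the terminal nitrogen. C8 is the ring carbon that carries the acetyl group, and C1 is its methine neighbour across the ring double bond. C7-C8 forms and N9-C1 forms, so a ring of five atoms closes, giving `CC(=O)[C@@]12CN=N[C@@H]1C(=O)C=CC2=O`.

How did the forecaster get from there to its figures? The forecaster reasoned that the double bond of the quinone, flanked by carbonyl groups, would be a strong acceptor. It thought the three-atom component would therefore act as the nucleophile, with its carbon end making the stronger contact. The forecaster expected the carbon-carbon distance at the saddle point to be the shorter of the two, stretched somewhat by the neighbouring acetyl group, and it expected the nitrogen-carbon distance to be the longer. It reasoned further that a good acceptor and a high-energy reagent should release much energy, so that the saddle point should come early. For the climb it guessed a low value, since the forecaster judged gas-phase additions to doubly activated alkenes to be easy.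

Now to the calculation, and geometry comes before energy. What does the optimised saddle point look like at the carbon end? It has C7-C8 measuring 2.16 Å at the transition state. On that distance, the forecast of 2.25 Å for C7-C8 came out 0.09 Å too long, which counts as a hit. And the nitrogen end? There you find N9-C1 measuring 2.20 Å. The forecast of 2.40 Å for N9-C1 came out 0.20 Å too long.

How far have the bonds come at that point? A word on definitions: the charges are IAO charges and the bond orders are of Wiberg's kind, in the IAO basis, at B3LYP-D3(BJ)/def2-SVP. With those in hand, C7-C8 has made 39% of its change in bond order at the transition state, and N9-C1 has made 33% of its change in bond order. As a single figure, on average the two forming bonds stand at 36% of their change in bond order. Concerning the position of the saddle point along the path, the blind forecast that the transition state would be early holds: this is an early transition state.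

What about charge passing between the two molecules? In the computed structure partner A has given up 0.24 e of charge at the transition state.

That leaves the energies, and you need the convention for them: what follows is electronic energy at ωB97M-V/def2-TZVP on geometries from B3LYP-D3(BJ)/def2-SVP in the gas phase wherever nothing else is named, with each barrier counted from the separated molecules. Where does the path end? The ring closure comes with a reaction energy of -33.0 kcal/mol in electronic energy between the separate, relaxed molecules of the two sides at ωB97M-V/def2-TZVP//B3LYP-D3(BJ)/def2-SVP in the gas phase. And how high is the climb? The saddle point stands for a barrier of 6.3 kcal/mol in electronic energy above the separated molecules at ωB97M-V/def2-TZVP//B3LYP-D3(BJ)/def2-SVP in the gas phase. As to that height, the blind forecast of 11.0 kcal/mol for the barrier in electronic energy above the separated molecules at ωB97M-V/def2-TZVP//B3LYP-D3(BJ)/def2-SVP in the gas phase came out 4.7 kcal/mol too high.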